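`[H]/N=[C:4](\C)[NH:2][N:8]=[O:6]`

Four atoms carry the whole event: C4, N2, N8 and O6 form a ring of four atoms at the saddle point. What has to be read from the structures before any number is asked for? The reactant `[H]/N=[C:4](\C)[NH:2][N:8]=[O:6]` has C4 bonded to N2, N2 bonded to N8, and N8 doubly bonded to O6. In the product `[H]/N=[C:4](\C)[O:6]/[N:8]=[N:2]/[H]` the oxygen sits on the carbon. C4-O6 forms and N2-C4 breaks. N2-N8 rises to a double bond, and N8-O6 drops to a single bond. The imine carbon with its methyl group thus passes from one end of the three-atom chain to the other, and N2 keeps its hydrogen throughout.

What must be fixed before an energy means anything? The convention: unless something else is named, an energy here is an electronic energy at B3LYP-D3(BJ)/def2-SVP in the gas phase, and a barrier is counted from the minimum at the reactant end of the path. The saddle point and the minima on both sides of it were optimised at B3LYP-D3(BJ)/def2-SVP; every other level named below is a single point on those geometries.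

How high is the climb, and what does each level say of it? Here on the geometries optimised at B3LYP-D3(BJ)/def2-SVP, the saddle point's and those of the minima on both sides, the barrier in electronic energy above the minimum at the reactant end of the path in the gas phase comes to 43.5 kcal/mol at B3LYP-D3(BJ)/def2-SVP, 43.5 kcal/mol at B3LYP/def2-SVP, 45.0 kcal/mol at M06-2X/def2-TZVP and 42.4 kcal/mol at ωB97M-V/def2-TZVP.

What is the dispersion term worth at this saddle point? The answer has its own entry: at B3LYP-D3(BJ)/def2-SVP, in electronic energy, the D3(BJ) dispersion term moves the barrier, counted from the minimum at the reactant end of the path, by 0.0 kcal/mol, which counts as about the same.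

Where does the product end of the path lie? At the geometry's own level the calculation finds a reaction energy of 12.8 kcal/mol in electronic energy between the minima at the two ends of the path at B3LYP-D3(BJ)/def2-SVP in the gas phase. Leaving the dispersion term out yields a reaction energy of 12.6 kcal/mol in electronic energy between the minima at the two ends of the path at B3LYP/def2-SVP//B3LYP-D3(BJ)/def2-SVP in the gas phase. The next level in the row has a reaction energy of 8.4 kcal/mol in electronic energy between the minima at the two ends of the path at M06-2X/def2-TZVP//B3LYP-D3(BJ)/def2-SVP in the gas phase. The remaining one comes out as a reaction energy of 8.4 kcal/mol in electronic energy between the minima at the two ends of the path at ωB97M-V/def2-TZVP//B3LYP-D3(BJ)/def2-SVP in the gas phase.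

How does each of the two triple-zeta single points stand against the level of the geometry, for the barrier alone? For one of them, going from B3LYP-D3(BJ)/def2-SVP to M06-2X/def2-TZVP//B3LYP-D3(BJ)/def2-SVP, in electronic energy in the gas phase, raises the barrier, counted from the minimum at the reactant end of the path, by 1.5 kcal/mol. For the other, going from B3LYP-D3(BJ)/def2-SVP to ωB97M-V/def2-TZVP//B3LYP-D3(BJ)/def2-SVP, in electronic energy in the gas phase, lowers the barrier, counted from the minimum at the reactant end of the path, by 1.1 kcal/mol.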